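What happens to these two molecules in this step, and how high is its barrier?

Start with the groups on the reacting atoms, as drawn in `[H]/N=[CH:4]\[CH:2]=C.N[NH2:7]>>C=[CH2:2].[H]/N=[CH:4]\[NH:7]N`. The class of this step gathers steps that start from two molecules, drawn from a public data set and recomputed at one level, in each of which, as here, a carbon-hydrogen bond forms, a carbon-nitrogen bond forms, a carbon-carbon bond breaks and a hydrogen-nitrogen bond breaks. The class takes in which changing bonds share an atom and leaves out all else in a structure; in size the members go up to 10 non-hydrogen atoms.

One molecule, `[H]/N=[CH:4]\[CH:2]=C`, is an open chain of four heavy atoms: an imine nitrogen bearing one hydrogen, then C4, then C2, then a methylene end. C4 bears one hydrogen and is double-bonded to the imine nitrogen. Its neighbour C2 also bears one hydrogen and is double-bonded to the methylene end. The single bond C4-C2 joins these two carbons. The other molecule, `N[NH2:7]`, is hydrazine: two nitrogens joined by a single bond, each bearing two hydrogens. N7 is one of these nitrogens, so it bears H7, a second hydrogen and an amino group. All the species are neutral as drawn.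

Four bonds change: two form and two break. On the hydrogen's side, N7-H7 breaks and H7-C2 forms. On the heavy-atom side, C4-C2 breaks and N7-C4 forms. At the saddle point, C2, C4, N7 and H7 form a ring of four atoms. What is new in the products is this: in ethene, `C=[CH2:2]`, C2 now bears the former H7, and in `[H]/N=[CH:4]\[NH:7]N`, C4 now bears N7, which has one hydrogen and the amino group.

The two barriers told here count from the separated molecules; in this class two molecules meet at the saddle point; all at B3LYP-D3(BJ)/def2-SVP, geometries and harmonic frequencies too, as ideal gases at 298.15 K and 1 atm each. The Gibbs free energy of activation is the electronic barrier plus the changes in zero-point energy and thermal enthalpy, plus the entropy term, which is minus the temperature times the change in entropy. This step's barrier: 68.2 kcal/mol in electronic energy, 77.9 kcal/mol in free energy; the correction is +9.7 kcal/mol. The entropy term alone comes to +11.5 kcal/mol: at the saddle point two molecules move as one unit, and free motion has turned into vibration. 88 steps counted for the class: a median correction of +9.7 kcal/mol, four in five between +8.3 kcal/mol and +11.2 kcal/mol; this step's correction lies inside that range. With 9.7 kcal/mol added, the electronic barrier met the barrier in free energy within 1.5 kcal/mol in at least four of five counted steps; the same serves for a further step of the class. Applied here the rule yields 77.9 kcal/mol, the calculation 77.9 kcal/mol; that leaves 0.0 kcal/mol, which is inside the margin.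

How often such an estimate holds was counted on some computed cases of the class; for further cases it may hold less often.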